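`C[C:5](C#N)=[N+:7]=[N-:1].COC[CH:2]=[S:8]`

Start with the ring of five atoms in which the bonds change: C5, N7 and N1 from one partner, C2 and S8 from the other. Here is the reaction as drawn, with those labels on it: `C[C:5](C#N)=[N+:7]=[N-:1].COC[CH:2]=[S:8]>>COC[C@H:2]1[N:1]=[N:7][C@:5](C)(C#N)[S:8]1`. The step drawn here, read from left to right, is a 1,3-dipolar cycloaddition of a diazo compound to a thiocarbonyl group.

Read the two partners with me. In `C[C:5](C#N)=[N+:7]=[N-:1]`, what does C5 carry? A methyl group and a cyano group. It is also joined to N7, and N7 to the end atom N1. In `COC[CH:2]=[S:8]`, C2 carries a hydrogen and a methoxymethyl group, and it is double-bonded to S8. Now look across the arrow at `COC[C@H:2]1[N:1]=[N:7][C@:5](C)(C#N)[S:8]1`. C5-S8 and N1-C2 are new bonds. C5-N7 drops to a single bond, and S8-C2 drops to a single bond. The ring closes through N1 and N7 on one side and S8 on the other, so C2 and C5 each end up bonded to a nitrogen and to the sulfur. Two things stay open: the place of the transition state on the path, and the order in which the new bonds change.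

Before we walk the path, you need two conventions. For the whole walk, energies are given in electronic energy at B3LYP-D3(BJ)/def2-SVP in the gas phase and a barrier is counted from the complex of the two partners, unless something else is named. Likewise, the bond orders are of Wiberg's kind, in the IAO basis.

Now keep your eye on C5-S8 and N1-C2. At 3% of the stretch of the path in which the bonds change, the electronic energy at B3LYP-D3(BJ)/def2-SVP in the gas phase is 2.4 kcal/mol above the complex of the two partners, with C5-S8 at 2.92 Å (bond order 0.05), N1-C2 at 2.76 Å (0.05).

Where does the transition state lie? The transition state is reached at 48% of the stretch of the path in which the bonds change. At that saddle point, the calculation gives a barrier that comes to 7.7 kcal/mol above the complex of the two partners, in electronic energy at B3LYP-D3(BJ)/def2-SVP in the gas phase. The same geometry, taken to a second level, carries a barrier that comes to 9.0 kcal/mol above the complex of the two partners, in electronic energy at ωB97M-V/def2-TZVP//B3LYP-D3(BJ)/def2-SVP in the gas phase. Which of the two new bonds has come further at that point? At the transition state, N1-C2 and C5-S8 are about equally far along. How far have the two forming bonds come there? Early or late is judged here by the bond orders: on average the two forming bonds have come 32% of their way at the transition state (early under 40%, late over 60%), which makes it early; the place on the way, in per cent of the stretch, is a second measure.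

Do C5-S8 and N1-C2 change together or one after the other? Along the path N1-C2 and C5-S8 change together. Along the path the bonds change in one stage.

Turn once more to the pair C5-S8 and N1-C2. At 99% of the stretch of the path in which the bonds change, the electronic energy at B3LYP-D3(BJ)/def2-SVP in the gas phase is 18.1 kcal/mol below the complex of the two partners, with C5-S8 at 2.00 Å (bond order 0.86), N1-C2 at 1.51 Å (0.96). Note that the path goes on beyond the point at 99% of that stretch: the energy there is still 3.7 kcal/mol above the minimum at the product end of the path. The calculation has a reaction energy of -21.8 kcal/mol between the minima at the two ends of the path, in electronic energy at B3LYP-D3(BJ)/def2-SVP in the gas phase. B3LYP-D3(BJ)/def2-SVP puts this step's reaction energy too high: on the same geometries ωB97M-V/def2-TZVP gives -30.7 kcal/mol.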